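Start with what sits on the reacting atoms. In `CS[c:3]1[cH:8][cH:9][cH:5]o1` a five-membered ring holds one oxygen, and that oxygen is flanked by C3 and C5. C3 carries a methylthio group, while C5, C8 and C9 each carry a hydrogen. The partner `C[N:4]=[O:2]` is small: N4 is doubly bonded to O2 and carries a methyl group. To reach `CS[C@@:3]12[CH:8]=[CH:9][C@@H:5]([O:2][N:4]1C)O2`, C3-N4 forms and C5-O2 forms, and the ring oxygen ends up as a bridge between C3 and C5. Within the carbon chain, C3-C8 drops to a single bond, C9-C5 drops to a single bond, and C8-C9 rises to a double bond. N4-O2 drops to a single bond. The reacting atoms make up a ring of six at the saddle point, and the path treated is the exo one.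

From the structures alone, the forecaster reasoned that breaking up the pi system of the oxygen-containing ring would cost energy on the way up and in the product. It reasoned that the nitrogen-oxygen double bond should react more readily than a carbon-carbon double bond. The forecaster thought that the sulfur group on the ring would ease the climb further. For the reaction energy it expected a clear release, since two strong single bonds would replace two pi bonds, one of them weak, and it expected the bridge and the lost ring pi system to temper that release.

A word on conventions before any energy: the level is ωB97M-V/def2-TZVP//B3LYP-D3(BJ)/def2-SVP in the gas phase and the energies are given in electronic energy, unless something else is named; a barrier is counted from the separated molecules. For this saddle point the calculation finds a barrier of 23.8 kcal/mol in electronic energy above the separated molecules at ωB97M-V/def2-TZVP//B3LYP-D3(BJ)/def2-SVP in the gas phase. On the height of the climb, the blind forecast of 14.0 kcal/mol for the barrier in electronic energy above the separated molecules at ωB97M-V/def2-TZVP//B3LYP-D3(BJ)/def2-SVP in the gas phase lies 9.8 kcal/mol under the calculated value. The product side comes with a reaction energy in electronic energy between the separate, relaxed molecules of the two sides at ωB97M-V/def2-TZVP//B3LYP-D3(BJ)/def2-SVP in the gas phase that comes to -4.9 kcal/mol. The blind forecast of -13.0 kcal/mol for the reaction energy in electronic energy between the separate, relaxed molecules of the two sides at ωB97M-V/def2-TZVP//B3LYP-D3(BJ)/def2-SVP in the gas phase lies 8.1 kcal/mol under the calculated value.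

That barrier is one of several correct readings of the same saddle point. The two partners can settle into a complex on their way in, and taking that complex as the starting point gives a barrier of 27.2 kcal/mol in electronic energy above the complex of the two partners at ωB97M-V/def2-TZVP//B3LYP-D3(BJ)/def2-SVP in the gas phase.

The next thing to vary is the level, with the structures kept as they are: on the geometries optimised at B3LYP-D3(BJ)/def2-SVP, the saddle point's and those of the minima on both sides, the barrier in electronic energy above the separated molecules in the gas phase comes to 18.3 kcal/mol at B3LYP-D3(BJ)/def2-SVP, 18.1 kcal/mol at B3LYP-D3(BJ)/6-31G(d), 20.4 kcal/mol at M06-2X/6-31G(d), 19.9 kcal/mol at PBE0-D3(BJ)/def2-TZVP and 23.8 kcal/mol at ωB97M-V/def2-TZVP. Set against the level of the geometry itself, going from B3LYP-D3(BJ)/def2-SVP to M06-2X/6-31G(d)//B3LYP-D3(BJ)/def2-SVP, in electronic energy in the gas phase, raises the barrier, counted from the separated molecules, by 2.1 kcal/mol. Likewise, going from B3LYP-D3(BJ)/def2-SVP to PBE0-D3(BJ)/def2-TZVP//B3LYP-D3(BJ)/def2-SVP, in electronic energy in the gas phase, raises the barrier, counted from the separated molecules, by 1.5 kcal/mol.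

Solvent models come at the end. For acetonitrile, going from the gas phase to the SMD (solvation model based on density) continuum model of acetonitrile at B3LYP-D3(BJ)/def2-SVP, in electronic energy, moves the barrier, counted from the separated molecules, by 0.5 kcal/mol, which counts as about the same. For toluene, going from the gas phase to the SMD (solvation model based on density) continuum model of toluene at B3LYP-D3(BJ)/def2-SVP, in electronic energy, moves the barrier, counted from the separated molecules, by 0.2 kcal/mol, which counts as about the same.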